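What barrier does the step `CC(=O)[N-:6]/[N+:5](C)=[N:7]/C(F)F.C[CH:3]=[CH2:9]>>CC(=O)[N:6]1[N:5](C)[N:7](C(F)F)[CH2:9][C@H:3]1C` have at each level of theory applied to one set of structures, and how far does each value lie from the value at the level that produced those structures?

The bonds change in a ring of five reacting atoms at the saddle point, N6, N5, N7, C9 and C3, and this transition state is exo. The step drawn here, read from left to right, is a 1,3-dipolar cycloaddition of an azimine to an alkene. In the azimine `CC(=O)[N-:6]/[N+:5](C)=[N:7]/C(F)F`, N5 carries a methyl group and the formal positive charge, N6 carries the acetyl group and the formal negative charge, and N7 carries the difluoromethyl group and is double-bonded to N5. In the alkene `[CH2:9]=[CH:3]C`, C3 bears the methyl group and C9 is the methylene end. Two bonds form: N7-C9 at the methylene end and N6-C3 at the carbon with the methyl group. N7-N5 drops to a single bond, and so does C9-C3. The product `CC(=O)[N:6]1[C@H:3](C)[CH2:9][N:7](C(F)F)[N:5]1C` is a neutral ring of five atoms, with N5 bonded to both N6 and N7.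

The saddle point and the minima on both sides were optimised at B3LYP-D3(BJ)/def2-SVP; each other level is a single point on those geometries. How high is the barrier at each level? How far does each value lie from that of the geometry's own level?

Here the level is B3LYP-D3(BJ)/def2-SVP in the gas phase, energies are told in electronic energy and a barrier is measured from the separated molecules, save where something else is named. The starting value is a 5.2 kcal/mol barrier at B3LYP-D3(BJ)/def2-SVP in the gas phase, in electronic energy, above the separated molecules. A single point on the same structures gives a 14.0 kcal/mol barrier at B3LYP/def2-SVP//B3LYP-D3(BJ)/def2-SVP in the gas phase, in electronic energy, above the separated molecules. The second single point brings a 9.8 kcal/mol barrier at M06-2X/6-311+G(d,p)//B3LYP-D3(BJ)/def2-SVP in the gas phase, in electronic energy, above the separated molecules. The third comes to an 8.8 kcal/mol barrier at PBE0-D3(BJ)/def2-TZVP//B3LYP-D3(BJ)/def2-SVP in the gas phase, in electronic energy, above the separated molecules. The fourth yields a 12.1 kcal/mol barrier at ωB97M-V/def2-TZVP//B3LYP-D3(BJ)/def2-SVP in the gas phase, in electronic energy, above the separated molecules.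

Now the two sides of the step. What separates the reactants from the ring product at these levels? The geometry's own level has a reaction energy of -53.3 kcal/mol at B3LYP-D3(BJ)/def2-SVP in the gas phase, in electronic energy, between the separate, relaxed molecules of the two sides. The first single point has a reaction energy of -44.6 kcal/mol at B3LYP/def2-SVP//B3LYP-D3(BJ)/def2-SVP in the gas phase, in electronic energy, between the separate, relaxed molecules of the two sides. The second brings a reaction energy of -57.6 kcal/mol at M06-2X/6-311+G(d,p)//B3LYP-D3(BJ)/def2-SVP in the gas phase, in electronic energy, between the separate, relaxed molecules of the two sides. The third comes to a reaction energy of -54.8 kcal/mol at PBE0-D3(BJ)/def2-TZVP//B3LYP-D3(BJ)/def2-SVP in the gas phase, in electronic energy, between the separate, relaxed molecules of the two sides. The fourth yields a reaction energy of -56.3 kcal/mol at ωB97M-V/def2-TZVP//B3LYP-D3(BJ)/def2-SVP in the gas phase, in electronic energy, between the separate, relaxed molecules of the two sides.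

What remains is the distance of each single point from the geometry's own level, for the barrier and in the same order. To begin with, going from B3LYP-D3(BJ)/def2-SVP to B3LYP/def2-SVP//B3LYP-D3(BJ)/def2-SVP, in electronic energy in the gas phase, raises the barrier, counted from the separated molecules, by 8.8 kcal/mol. For the second single point, going from B3LYP-D3(BJ)/def2-SVP to M06-2X/6-311+G(d,p)//B3LYP-D3(BJ)/def2-SVP, in electronic energy in the gas phase, raises the barrier, counted from the separated molecules, by 4.6 kcal/mol. For the third, going from B3LYP-D3(BJ)/def2-SVP to PBE0-D3(BJ)/def2-TZVP//B3LYP-D3(BJ)/def2-SVP, in electronic energy in the gas phase, raises the barrier, counted from the separated molecules, by 3.6 kcal/mol. Finally, going from B3LYP-D3(BJ)/def2-SVP to ωB97M-V/def2-TZVP//B3LYP-D3(BJ)/def2-SVP, in electronic energy in the gas phase, raises the barrier, counted from the separated molecules, by 6.9 kcal/mol.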